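Student: For the step `CC(C)/[CH:1]=[S+:2]/[O-:8].CC[C:6]#[CH:3]>>CC[C:6]1=[CH:3][C@@H:1](C(C)C)[S:2][O:8]1`, how high is the barrier, how long are the new bonds at the transition state, and where on the path does that transition state stand?

Tutor: The forecaster thought at once that the two ends of the sulfine would not bond evenly. It reasoned that the carbon end, C1, would be the more nucleophilic terminus (probably a mistake, since in a sulfine that is usually the oxygen), and hence that the oxygen end, O8, would be a weaker terminus that bonds late. The forecaster judged that C3, the terminal carbon of the alkyne, would be the more available site. It therefore expected C1-C3 to be clearly shorter than O8-C6 at the transition state, and it guessed a length for each of the two.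

For the height of the barrier, the forecaster reasoned that a linear unit would have to distort in the forming ring. It also judged that the sulfine would be only moderately reactive. The forecaster assumed that the complex of the two partners would enjoy some stabilisation that should be given back on the way up. From all this it guessed one figure for the barrier. The forecaster pictured one bond clearly ahead of the other, and it expected a moderately exothermic ring closure. It concluded that the transition state should sit near the middle of the path.

Now let us go through the calculation, starting again from the drawing. As drawn, from left to right, this step is a 1,3-dipolar cycloaddition of a sulfine (a thiocarbonyl oxide) to an alkyne. Partner A is `CC(C)/[CH:1]=[S+:2]/[O-:8]`, which bears C1, S2 and O8, and partner B is `[CH:3]#[C:6]CC`, which bears C3 and C6. Two bonds form in this step, C1-C3 and O8-C6, and C1-S2 drops to a single bond. The product holds a ring of five atoms, C1, S2, O8, C6 and C3, and the former triple bond stands in it as the double bond between C3 and C6. The isopropyl group stays on C1 and the ethyl group on C6.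

The saddle point linking the two ends has a single imaginary frequency of 412i cm-1, and the path runs in one stage. Take the carbon-carbon contact to begin with: the optimised structure has C1-C3 measuring 2.15 Å at the transition state. The forecast of 2.20 Å for C1-C3 came out 0.05 Å too long, which counts as a hit. Turn to the contact at oxygen, where the same structure has O8-C6 measuring 2.29 Å. The forecast of 2.50 Å for O8-C6 came out 0.21 Å too long. For scale, the finished ring has C1-C3 measuring 1.51 Å at the product end of the path and O8-C6 measuring 1.36 Å.

Lengths are one measure, and bond orders are another. Bond orders are Wiberg bond orders in the IAO basis and charges are IAO charges, at B3LYP-D3(BJ)/def2-SVP. How far have the bonds come by the saddle point? The new links show a C1-C3 bond order of 0.37 at the transition state and an O8-C6 bond order of 0.24. The bonds of the starting framework show a C1-S2 bond order of 1.32, a C3-C6 bond order of 2.49 and an S2-O8 bond order of 1.16. Put as progress, C1-C3 stands at 37% of its change in bond order, and O8-C6 stands at 23% of its change in bond order. The calculation assigns the pair a synchronicity of 0.76 at the transition state. The two forming bonds have made 30% of their change in bond order on average at the transition state. The blind forecast that the transition state would be central does not hold: the transition state is early.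

Next, the traffic of electrons between the two molecules. Here partner B has given up 0.06 e of charge at the transition state, and partner A has taken up 0.06 e of charge at the transition state. Of the two frontier pairings, the gap from the HOMO of partner B to the LUMO of partner A at B3LYP-D3(BJ)/def2-SVP, 5.4 eV, is smaller than the gap from the HOMO of partner A to the LUMO of partner B at B3LYP-D3(BJ)/def2-SVP, 7.7 eV.

Now for the energies. Unless something else is named, an energy here is an electronic energy at ωB97M-V/def2-TZVP on geometries from B3LYP-D3(BJ)/def2-SVP in the gas phase, and a barrier is counted from the complex of the two partners. Each partner pays to reach its shape at the saddle point, and the electronic distortion energy of partner B at B3LYP-D3(BJ)/def2-SVP in the gas phase, 8.5 kcal/mol, is smaller than that of partner A, 12.8 kcal/mol. Against that cost stands an electronic interaction energy of -11.2 kcal/mol between the two distorted partners at the transition state at B3LYP-D3(BJ)/def2-SVP in the gas phase. Over the whole path, the step has a -51.1 kcal/mol reaction energy in electronic energy between the minima at the two ends of the path at ωB97M-V/def2-TZVP//B3LYP-D3(BJ)/def2-SVP in the gas phase. A first figure for the climb is a barrier in electronic energy above the separated molecules at B3LYP-D3(BJ)/def2-SVP in the gas phase that comes to 10.2 kcal/mol. The figure your question asks for is a barrier in electronic energy above the complex of the two partners at ωB97M-V/def2-TZVP//B3LYP-D3(BJ)/def2-SVP in the gas phase that comes to 24.1 kcal/mol. The blind forecast of 22.0 kcal/mol for the barrier in electronic energy above the complex of the two partners at ωB97M-V/def2-TZVP//B3LYP-D3(BJ)/def2-SVP in the gas phase came out 2.1 kcal/mol too low.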